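`CC(=O)OC[N+:2]([BH-:3](C)C)=[CH2:4]`

Both reactions start from the same working end. A methylene carbon, C4, is double-bonded to a positively charged nitrogen, N2, and N2 also holds a negatively charged boron, B3, which carries two methyl groups and a hydrogen, H3. The acetoxymethyl member, drawn with its labels, runs `CC(=O)OC[N+:2]([BH-:3](C)C)=[CH2:4]>>CC(=O)OC[N:2]([B:3](C)C)[CH3:4]`, and the (trimethylsilyl)methyl member starts from `C[Si](C)(C)C[N+:2]([BH-:3](C)C)=[CH2:4]`.

Read across the arrow, the job is one and the same: H3 leaves B3 and lands on C4. H3-C4 forms, B3-H3 breaks, and C4-N2 drops to a single bond. In the product C4 has become a methyl group on N2, and both formal charges are gone.

One thing differs: the third group on N2. One member has acetoxymethyl there, a methylene carrying an ester oxygen. The other has (trimethylsilyl)methyl, a methylene carrying silicon. N2 is bonded to both C4 and B3, the two atoms that trade H3. That puts the change next to the atoms that gain or lose a bond, one atom from each. What does the swap do to the barrier? Where does each step end? And what do the two transition states look like?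

The barrier comes first. Energies are given in electronic energy at ωB97M-V/def2-TZVP//B3LYP-D3(BJ)/def2-SVP in the gas phase, unless something else is named, and a barrier is counted from the reactant at its lowest located minimum. In the calculation, from the acetoxymethyl member to the (trimethylsilyl)methyl member the barrier in electronic energy above the reactant at its lowest located minimum at ωB97M-V/def2-TZVP//B3LYP-D3(BJ)/def2-SVP in the gas phase goes up by 4.4 kcal/mol, from 24.2 kcal/mol to 28.6 kcal/mol. For a second reading of the same two saddle points, the barrier in electronic energy above the reactant at its lowest located minimum at B3LYP-D3(BJ)/def2-SVP in the gas phase for the acetoxymethyl member, 25.4 kcal/mol, is lower than that for the (trimethylsilyl)methyl member, 29.5 kcal/mol.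

Each step also has an end point to set beside its barrier. At that end, the reaction energy in electronic energy between the separate, relaxed molecules of the two sides at ωB97M-V/def2-TZVP//B3LYP-D3(BJ)/def2-SVP in the gas phase for the (trimethylsilyl)methyl member, -31.5 kcal/mol, is higher than that for the acetoxymethyl member, -39.5 kcal/mol.

Now the transition states. The bond orders are of Wiberg's kind, in the IAO basis and the charges are IAO charges, at B3LYP-D3(BJ)/def2-SVP. H3 is the atom that travels, and the bonds to ask about are H3-C4, then B3-H3. The transition state is early in both members. Comparing the two optimised structures, the two members are about the same in the share of its change in bond order that H3-C4 has made, the share of its change in bond order that B3-H3 has made and the charge on B3, all at the transition state.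

That leaves the hydrogen in transit and the carbon receiving it. The travelling hydrogen shows a charge of -0.02 e on H3 at the transition state of the acetoxymethyl member, and the other member shows a charge of 0.00 e on H3 at the transition state of the (trimethylsilyl)methyl member. C4 is the atom receiving H3, and it is bonded to N2, the atom that holds the varied group. Set side by side, the charge on C4 at the transition state of the acetoxymethyl member, 0.03 e, is more positive than that at the transition state of the (trimethylsilyl)methyl member, -0.01 e.

Does the charge on C4 go along with the barrier in this pair? In this pair the lower barrier in electronic energy above the reactant at its lowest located minimum at ωB97M-V/def2-TZVP//B3LYP-D3(BJ)/def2-SVP in the gas phase goes with the more positive charge on C4 at the transition state.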